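Looking at `[CH2:8]=[S+:1][O-:4].FC(F)(F)[C:7]#[CH:3]>>FC(F)(F)[C:7]1=[CH:3][O:4][S:1][CH2:8]1`, the forecaster pictured a three-atom unit meeting a two-atom unit. The step drawn here, read from left to right, is a 1,3-dipolar cycloaddition of a sulfine (a thiocarbonyl oxide) to an alkyne. Partner A is `[CH2:8]=[S+:1][O-:4]`, which bears S1, O4 and C8, and partner B is `[CH:3]#[C:7]C(F)(F)F`, which bears C3 and C7.

Take the drawing atom by atom. In partner A, S1 sits in the middle with a formal positive charge, O4 stands at one end with a formal negative charge, and the methylene carbon C8 stands at the other end. In partner B, C3 is the terminal alkyne carbon with its hydrogen, and C7 carries the trifluoromethyl group. Two bonds must form: C8-C7 and O4-C3. The oxygen of partner A ends up on C3, and the methylene carbon ends up on the carbon with the trifluoromethyl group. That closes a ring of five atoms, C7, C3, O4, S1 and C8, with S1 bonded to both O4 and C8. C8-S1 drops to a single bond in the drawn product, and C7-C3 is a double bond there where partner B has a triple bond. The product holds every atom of both partners.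

The forecaster reasoned that the trifluoromethyl group would drain electron density from the alkyne. It thought the sulfine carbon C8 would be the good donor end of partner A, and it judged the oxygen end to be a weak one. The main interaction should be donation from the sulfine into the empty pi orbital of the alkyne. C8-C7 should then run ahead of O4-C3 at the transition state, with C7 taking the first contact and the oxygen closing onto C3 at a greater distance. An alkyne should be stiffer than an alkene and cost more to distort. The forecaster reasoned that the bias from the trifluoromethyl group should offset part of that cost, and it guessed a barrier above the complex of the two partners from that balance. It expected a central transition state, midway along the path, because two new sigma bonds should make the step strongly exothermic. It also guessed a length for each of the two forming bonds.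

On to the calculated structure, where a chemist would look at the contacts before anything else. The path runs in one stage, and its saddle point carries a single imaginary frequency of 441i cm-1. What does that vibration move? C8-C7 makes up 63% of the stretching of the two forming bonds in the imaginary mode, and O4-C3 makes up 37% of the stretching of the two forming bonds in the imaginary mode.

Now the two contacts at that saddle point, one at a time. For the carbon pair, the optimised structure has a C8-C7 distance of 2.24 Å at the transition state. The forecast of 2.15 Å for C8-C7 came out 0.09 Å too short, which counts as a hit. The finished ring has a C8-C7 distance of 1.51 Å at the product end of the path. On the oxygen side, the optimised structure has an O4-C3 distance of 2.14 Å at the transition state. The forecast of 2.30 Å for O4-C3 came out 0.16 Å too long. The guess that the oxygen would close at the greater distance does not hold: O4-C3 is the shorter of the two contacts. The same ring has an O4-C3 distance of 1.34 Å at the product end of the path.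

How far have these bonds come? The bond orders are of Wiberg's kind, in the IAO basis and the charges are IAO charges, at B3LYP-D3(BJ)/def2-SVP. The bond order of C8-C7 at the transition state, 0.32, and that of O4-C3, 0.31, are about the same. Set against the finished ring, C8-C7 has covered 32% of the way to its product bond order at the transition state, and O4-C3 has covered 26% of the way to its product bond order. On average the two forming bonds stand at 29% of their change in bond order. The bonds that the partners bring with them stand at a C8-S1 bond order of 1.42, a C7-C3 bond order of 2.49 and an S1-O4 bond order of 1.18. On the position of the saddle point along the path, the blind forecast that the transition state would be central does not hold: the transition state is early.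

What does it cost to reach this geometry? The level is ωB97M-V/def2-TZVP//B3LYP-D3(BJ)/def2-SVP in the gas phase and the energies are given in electronic energy, unless something else is named; a barrier is counted from the complex of the two partners. The electronic distortion energy of partner A at B3LYP-D3(BJ)/def2-SVP in the gas phase, 11.0 kcal/mol, is larger than that of partner B, 9.0 kcal/mol. The contact between the two partners brings an electronic interaction energy of -12.1 kcal/mol between the two distorted partners at the transition state at B3LYP-D3(BJ)/def2-SVP in the gas phase. The 11.0 kcal/mol of electronic energy to distort partner A, the 9.0 kcal/mol of electronic energy to distort partner B and the electronic interaction energy of -12.1 kcal/mol between them add up to the barrier of 7.9 kcal/mol in electronic energy above the separated molecules at B3LYP-D3(BJ)/def2-SVP in the gas phase.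

Looking past the saddle point to the ring, the whole step comes with a -55.7 kcal/mol reaction energy in electronic energy between the minima at the two ends of the path at ωB97M-V/def2-TZVP//B3LYP-D3(BJ)/def2-SVP in the gas phase. That leaves the climb itself, which is a barrier in electronic energy above the complex of the two partners at ωB97M-V/def2-TZVP//B3LYP-D3(BJ)/def2-SVP in the gas phase that comes to 22.2 kcal/mol. The blind forecast of 20.0 kcal/mol for the barrier in electronic energy above the complex of the two partners at ωB97M-V/def2-TZVP//B3LYP-D3(BJ)/def2-SVP in the gas phase came out 2.2 kcal/mol too low.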